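`COC(=O)[C:5](C#N)=[N+:6]=[N-:4].CCO[C:1]#[CH:9]`

Five atoms carry every change in this step: C5, N6 and N4 of `COC(=O)[C:5](C#N)=[N+:6]=[N-:4]`, and C1 and C9 of `CCO[C:1]#[CH:9]`. At the saddle point these reacting atoms form a ring of five atoms, with the ester carbonyl group s-cis to the C5-N6 bond. What can be read from the drawn structures alone? C5 bears the cyano group and the methyl ester group, and it is joined to N6, which is joined to the terminal N4. C1 bears the ethoxy group, and C9 is the end of the alkyne that holds a hydrogen. C5-C1 forms and N4-C9 forms. C5-N6 drops to a single bond. The triple bond C1-C9 is drawn as a double bond in `CCO[C:1]1=[CH:9][N:4]=[N:6][C@:5]1(C#N)C(=O)OC`.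

So much for the connectivity. The next thing to be known is the height of the barrier, and a height means nothing until its convention is fixed. Here it is: barriers are counted from the separated molecules; unless something else is named they are given in electronic energy, in the gas phase, at B3LYP-D3(BJ)/def2-SVP. The saddle point and the minima on both sides were optimised at that level; each other level is a single point on those geometries. The geometry's own level gives a 15.5 kcal/mol barrier in electronic energy above the separated molecules at B3LYP-D3(BJ)/def2-SVP in the gas phase.

Is that number a property of the step, or of the level that was asked? What do the other levels return on the same set of geometries? The sceptic takes them one by one by name. The single points at the next level yield a 21.1 kcal/mol barrier in electronic energy above the separated molecules at M06-2X/6-311+G(d,p)//B3LYP-D3(BJ)/def2-SVP in the gas phase. Then comes a 20.9 kcal/mol barrier in electronic energy above the separated molecules at ωB97M-V/def2-TZVP//B3LYP-D3(BJ)/def2-SVP in the gas phase. With the following level the result is a 21.8 kcal/mol barrier in electronic energy above the separated molecules at ωB97X-D/6-311+G(d,p)//B3LYP-D3(BJ)/def2-SVP in the gas phase. The remaining level returns a 23.8 kcal/mol barrier in electronic energy above the separated molecules at ωB97X-D/def2-TZVP//B3LYP-D3(BJ)/def2-SVP in the gas phase.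

And the energy of the whole step, from the two molecules to the ring compound? The geometry's own level finds a reaction energy in electronic energy between the separate, relaxed molecules of the two sides at B3LYP-D3(BJ)/def2-SVP in the gas phase that comes to -49.5 kcal/mol. Next stands a reaction energy in electronic energy between the separate, relaxed molecules of the two sides at M06-2X/6-311+G(d,p)//B3LYP-D3(BJ)/def2-SVP in the gas phase that comes to -48.1 kcal/mol. Two further values are a reaction energy in electronic energy between the separate, relaxed molecules of the two sides at ωB97M-V/def2-TZVP//B3LYP-D3(BJ)/def2-SVP in the gas phase that comes to -51.6 kcal/mol and a reaction energy in electronic energy between the separate, relaxed molecules of the two sides at ωB97X-D/6-311+G(d,p)//B3LYP-D3(BJ)/def2-SVP in the gas phase that comes to -51.1 kcal/mol. The list closes with a reaction energy in electronic energy between the separate, relaxed molecules of the two sides at ωB97X-D/def2-TZVP//B3LYP-D3(BJ)/def2-SVP in the gas phase that comes to -49.1 kcal/mol.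

How far, then, does each barrier stand from that of the geometry's own level? In the same order of levels: in electronic energy in the gas phase, the change from B3LYP-D3(BJ)/def2-SVP to M06-2X/6-311+G(d,p)//B3LYP-D3(BJ)/def2-SVP raises the barrier, counted from the separated molecules, by 5.6 kcal/mol. In electronic energy in the gas phase, the change from B3LYP-D3(BJ)/def2-SVP to ωB97M-V/def2-TZVP//B3LYP-D3(BJ)/def2-SVP raises the barrier, counted from the separated molecules, by 5.4 kcal/mol. In electronic energy in the gas phase, the change from B3LYP-D3(BJ)/def2-SVP to ωB97X-D/6-311+G(d,p)//B3LYP-D3(BJ)/def2-SVP raises the barrier, counted from the separated molecules, by 6.3 kcal/mol. In electronic energy in the gas phase, the change from B3LYP-D3(BJ)/def2-SVP to ωB97X-D/def2-TZVP//B3LYP-D3(BJ)/def2-SVP raises the barrier, counted from the separated molecules, by 8.3 kcal/mol.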